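Start with what is drawn. `C[N:5](C)C` is a tertiary amine: N5 carries three methyl groups. `[Br:7][CH:3]1CCC[CH2:2]1` is a ring of five carbons with one bromine on it. Br7 sits on C3, a secondary carbon with two ring carbons beside it, and the neighbouring ring carbon C2 carries H2. Neither molecule has a charge as drawn.

The amine has two places to go. It can take H2 from C2, or it can attack C3 itself. The anti elimination runs `C[N:5](C)C.C1C[C@@H:3]([Br:7])[CH2:2]C1>>C[NH+:5](C)C.[Br-:7].C1C[CH:3]=[CH:2]C1`. Here N5-H2 forms, H2-C2 breaks, C3-Br7 breaks, and C2-C3 rises to a double bond. The products are the ammonium ion `C[NH+](C)C`, bromide `[Br-]` and the ring alkene `C1=CCCC1`. The substitution runs `C[N:5](C)C.C1CC[CH:3]([Br:7])C1>>C[N+:5](C)(C)[CH:3]1CCCC1.[Br-:7]`. Here N5-C3 forms and C3-Br7 breaks. The products are the ring ammonium ion `C[N+:5](C)(C)[CH:3]1CCCC1` and bromide. On both paths bromide leaves C3 and nitrogen ends up with a positive charge.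

The forecaster reasoned that the ring at C3 could flatten and twist enough to admit the amine. It thought that amines would be good nucleophiles toward carbon even as modest bases. It reasoned that the new carbon-nitrogen bond would be a strong one. For the elimination, the forecaster thought that the amine would be a weak base toward a hydrogen on carbon. It mistakenly judged that the N5-H2 bond would repay less than a nitrogen-carbon bond, when a nitrogen-hydrogen bond is in fact the stronger of the two. It argued that the new double bond would offer little through product stability. The forecaster expected that the substitution path would have the lower barrier, and it guessed a size for the gap as well.

What follows is electronic energy at ωB97M-V/def2-TZVP on geometries from B3LYP-D3(BJ)/ma-def2-SVP (with p functions on hydrogen) in a conductor-like polarizable continuum model of acetonitrile wherever nothing else is named, with each barrier counted from the separated molecules; the geometries were optimised in that medium too. On the two barriers, the blind forecast that the substitution at a secondary carbon path would have the lower barrier holds: the barrier in electronic energy above the separated molecules at ωB97M-V/def2-TZVP//B3LYP-D3(BJ)/ma-def2-SVP (with p functions on hydrogen) in a conductor-like polarizable continuum model of acetonitrile on the substitution at a secondary carbon path, 11.9 kcal/mol, is lower than that on the anti elimination path, 18.1 kcal/mol. The blind forecast of 4.0 kcal/mol for the gap by which the substitution at a secondary carbon path would lie below the other, both barriers taken in electronic energy above the separated molecules at ωB97M-V/def2-TZVP//B3LYP-D3(BJ)/ma-def2-SVP (with p functions on hydrogen) in a conductor-like polarizable continuum model of acetonitrile, came out 2.2 kcal/mol too small.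

The substitution at a secondary carbon path is favoured over the anti elimination path, of the paths computed. In plain figures, the barrier in electronic energy above the separated molecules at ωB97M-V/def2-TZVP//B3LYP-D3(BJ)/ma-def2-SVP (with p functions on hydrogen) in a conductor-like polarizable continuum model of acetonitrile of the substitution at a secondary carbon path lies 6.2 kcal/mol below that of the anti elimination path. Turning to the products, the reaction energy in electronic energy between the separate, relaxed molecules of the two sides at ωB97M-V/def2-TZVP//B3LYP-D3(BJ)/ma-def2-SVP (with p functions on hydrogen) in a conductor-like polarizable continuum model of acetonitrile on the anti elimination path, -7.3 kcal/mol, is higher than that on the substitution at a secondary carbon path, -24.6 kcal/mol.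

Next come the transition states themselves. By bond order is meant the Wiberg bond order in the IAO basis, by charge the IAO charge, at B3LYP-D3(BJ)/ma-def2-SVP (with p functions on hydrogen). On average the three forming and breaking bonds stand at 42% of their change in bond order at the transition state of the anti elimination path, and the transition state of the anti elimination path is central. On average the two forming and breaking bonds stand at 36% of their change in bond order at the transition state of the substitution at a secondary carbon path, and the transition state of the substitution at a secondary carbon path is early.

Which bonds have moved furthest on each path? On the elimination, at the transition state of the anti elimination path, N5-H2 is less advanced than C3-Br7, and at the transition state of the anti elimination path, H2-C2 is less advanced than C3-Br7. On the substitution, at the transition state of the substitution at a secondary carbon path, C3-Br7 is further along than N5-C3. How evenly do the bonds move on the two paths? The synchronicity at the transition state of the anti elimination path, 0.72, is larger than that at the transition state of the substitution at a secondary carbon path, 0.55.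

The charges at the two saddle points can be set side by side, beginning with the amine nitrogen. Here the charge on N5 at the transition state of the substitution at a secondary carbon path, -0.19 e, is more negative than that at the transition state of the anti elimination path, -0.15 e. The departing bromine shows a charge of -0.75 e on Br7 at the transition state of the anti elimination path, beside a charge of -0.66 e on Br7 at the transition state of the substitution at a secondary carbon path.

One more pair of barriers comes from the method used for the geometries. The barrier in electronic energy above the separated molecules at B3LYP-D3(BJ)/ma-def2-SVP (with p functions on hydrogen) in a conductor-like polarizable continuum model of acetonitrile on the substitution at a secondary carbon path, 5.9 kcal/mol, is lower than that on the anti elimination path, 8.7 kcal/mol.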